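The bonds to be made and changed are read from `C/[C:8](C1OCCO1)=[S+:5]\[O-:9].FC(F)[C:3]#[CH:7]>>C[C@@:8]1(C2OCCO2)[S:5][O:9][CH:7]=[C:3]1C(F)F`: C8-C3 and O9-C7 have to form, and no bond between the reacting atoms is broken outright. The step drawn here, read from left to right, is a 1,3-dipolar cycloaddition of a sulfine (a thiocarbonyl oxide) to an alkyne. The sulfine `C/[C:8](=[S+:5]\[O-:9])C1OCCO1` offers the chain C8, S5, O9: C8 is doubly bonded to S5, S5 bears the formal positive charge, and O9, singly bonded to S5, bears the formal negative charge. Besides S5, C8 bears a methyl group and a saturated five-membered ring with two oxygen atoms, attached through the ring carbon that stands between those oxygens. The alkyne `[CH:7]#[C:3]C(F)F` is terminal: C7 carries a hydrogen atom, C3 carries a difluoromethyl group, and C3-C7 is the triple bond. The new bonds join the two ends of the chain to the two alkyne carbons: C8 forms its new bond to C3, the carbon with the difluoromethyl group, and O9 forms its new bond to C7, the carbon with the hydrogen atom. In the same step C8-S5 drops to a single bond and C3-C7 drops from a triple to a double bond. S5-O9 is drawn as a single bond on both sides of the reaction. At the saddle point the reacting atoms C8, S5, O9, C7 and C3 form a ring of five atoms. The product `C[C@@:8]1(C2OCCO2)[S:5][O:9][CH:7]=[C:3]1C(F)F` holds a new five-membered ring and no formal charges: C8 is a stereocentre bearing the methyl group and the oxygen-containing ring along with S5 and C3, S5 is neutral between C8 and O9, and the ring double bond links C3, with its difluoromethyl group, to C7, with its hydrogen atom and O9. Gas phase, electronic energies, barriers from the separated molecules; the geometries come from B3LYP-D3(BJ)/def2-SVP. Between M06-2X/def2-TZVP and ωB97M-V/def2-TZVP this step's barrier moves by -0.6 kcal/mol: from 21.9 kcal/mol to 21.3 kcal/mol. For that change the class's median is -0.5 kcal/mol over 511 steps computed alike; eight of ten lie between -1.1 kcal/mol and +0.2 kcal/mol; this step lies inside that span. The class's median move, -0.5 kcal/mol, is small: what counts on a next step of this class computed alike is the allowance: the barrier at M06-2X/def2-TZVP with the median added came within 0.7 kcal/mol of the barrier at ωB97M-V/def2-TZVP in eight of ten or more of these steps. For this step too the sum came within the allowance: 21.4 kcal/mol, 0.1 kcal/mol from its barrier at ωB97M-V/def2-TZVP.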